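`C[S@@:3](=O)[O:7][CH2:5][C:4]#[C:2]c1c(F)c(F)c(F)c(F)c1F`

Which bonds change when this sulfinate rearranges, and what margin do I keep on a further step of its class?

A pentafluorophenyl ring sits on C2 and a methyl group on S3 in the reaction as drawn, `C[S@@:3](=O)[O:7][CH2:5][C:4]#[C:2]c1c(F)c(F)c(F)c(F)c1F>>C[S@@:3](=O)(=[O:7])[C:2](c1c(F)c(F)c(F)c(F)c1F)=[C:4]=[CH2:5]`.

The step drawn here, read from left to right, is a [2,3] rearrangement of a propargyl sulfinate to an allenyl sulfone.

Let us take the left side atom by atom. S3 has three partners: the methyl carbon, an oxo oxygen and O7. O7 is the ester oxygen, and it joins S3 to C5. C5 is a methylene carbon with two hydrogens, and its other bond goes to C4. C4 is an alkyne carbon, and the triple bond runs from it to C2, the carbon that bears the ring. That ring has five fluorine atoms on it. Read along the chain, S3, O7, C5, C4 and C2 are five atoms in a row, with S3 and C2 at its two ends.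

Now the right side. The product is an allene that carries a sulfone group. C2, C4 and C5 form the allene chain, with C5 as a terminal methylene carbon, and C2 bears both the pentafluorophenyl ring and the sulfur. S3 has four partners here: the methyl carbon, two oxo oxygens, of which O7 is one, and C2.

Now go through the bonds one at a time. The new bond is C2-S3, and it joins the two ends of the chain. C5-O7 breaks, which leaves C5 with no oxygen partner. C4-C5 rises to a double bond. O7-S3 rises to a double bond as well. C2-C4 is drawn triple on the left and double on the right.

The comparison is of electronic energies in the gas phase; one set of geometries, optimised at B3LYP-D3(BJ)/def2-SVP, serves both levels; a reaction energy is the difference between the reactant and the product, each at its lowest located minimum. The reaction energy of this step is -5.8 kcal/mol at M06-2X/def2-TZVP, -9.8 kcal/mol at ωB97M-V/def2-TZVP: a shift of -4.0 kcal/mol. For this class (78 counted steps), the shift has a median of -3.1 kcal/mol, eight of ten from -3.6 kcal/mol to -2.5 kcal/mol; this step, one of those counted, lies under that span. For a further step in this class, the estimate of the reaction energy at ωB97M-V/def2-TZVP is the value at M06-2X/def2-TZVP less 3.1 kcal/mol, with a margin of 0.6 kcal/mol, that span's farthest reach from its median; such a margin covers the move from one level to the other and says nothing of the error left at the second. Worked on this step, -5.8 kcal/mol less 3.1 kcal/mol makes -8.9 kcal/mol; at ωB97M-V/def2-TZVP the calculation gives -9.8 kcal/mol, 0.9 kcal/mol away, outside the margin.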